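We begin at the reactant end of the path, with two separate molecules on the board, an azide and an alkene, and every bond as drawn. We write the whole step out: `Clc1cccc([N:9]=[N+:2]=[N-:3])c1.CO/[CH:7]=[CH:5]/C>>CO[C@H:7]1[N:9](c2cccc(Cl)c2)[N:2]=[N:3][C@@H:5]1C`. The step drawn here, read from left to right, is a 1,3-dipolar cycloaddition of an azide to an alkene.

Let us read the labels with care. The azide is a chain of three nitrogens: N9 carries the chlorophenyl ring, N2 stands in the middle with the formal positive charge, and N3 at the other end carries the formal negative charge. The alkene has two carbons joined by its double bond: C7 carries the methoxy group, C5 carries the methyl group, and each of them also has one hydrogen. On the right-hand side of the drawing two bonds form, N9-C7 and N3-C5. These two new bonds close a ring of five atoms: C7, N9, N2, N3 and C5. C7-C5 drops to a single bond, and N9-N2 drops to a single bond. So N9 is joined to the carbon with the methoxy group, and N3 to the carbon with the methyl group.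

Two conventions go on the board next. Unless something else is named, an energy here is an electronic energy at B3LYP-D3(BJ)/def2-SVP in the gas phase and a barrier is counted from the complex of the two partners. The bond orders are of Wiberg's kind, in the IAO basis.

Now we look at the two pairs of atoms that end up bonded, N9 with C7 and N3 with C5. In the calculation, the point at 3% of the stretch of the path in which the bonds change has an electronic energy at B3LYP-D3(BJ)/def2-SVP in the gas phase of 12.7 kcal/mol above the complex of the two partners, with 2.55 Å for N9-C7 (bond order 0.05), 2.57 Å for N3-C5 (0.07).

How high is the pass on this path? The calculation finds a barrier that comes to 19.4 kcal/mol in electronic energy above the complex of the two partners at B3LYP-D3(BJ)/def2-SVP in the gas phase. Beside it stands a barrier that comes to 24.4 kcal/mol in electronic energy above the complex of the two partners at ωB97M-V/def2-TZVP//B3LYP-D3(BJ)/def2-SVP in the gas phase.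

Where does the transition state lie? Early or late is judged here by the bond orders: on average the two forming bonds have come 33% of their way at the transition state (early under 40%, late over 60%), which makes it early; the place on the way, in per cent of the stretch, is a second measure. On that second measure, 36% of the stretch of the path in which the bonds change lies before the transition state.

Which of the two new bonds has come further at the transition state? At the transition state, N9-C7 is less advanced than N3-C5.

Do N9-C7 and N3-C5 change together or one after the other? Along the path N3-C5 changes before N9-C7.

At what place on the stretch does each of the two bonds pass its midpoint? N3-C5 is half changed at 42% of the stretch of the path in which the bonds change, and N9-C7 is half changed at 63% of that stretch. The path runs in one stage.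

We return to the same two pairs, N9 with C7 and N3 with C5. For these atoms, the point at 97% of the stretch of the path in which the bonds change has an electronic energy at B3LYP-D3(BJ)/def2-SVP in the gas phase of 9.2 kcal/mol below the complex of the two partners, with 1.62 Å for N9-C7 (bond order 0.85), 1.48 Å for N3-C5 (0.97).

From the point at 97% of that stretch the energy has 13.7 kcal/mol yet to fall to the minimum at the product end of the path. The step as a whole has a -22.9 kcal/mol reaction energy in electronic energy between the minima at the two ends of the path at B3LYP-D3(BJ)/def2-SVP in the gas phase.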